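`CO[C@@H]1[C@@H](C=O)[C@@:8]2(C)[N:9]=[CH:7][C@@H:4]1[N:6]=[N:3]2`

I start with the list of bonds. None has to be made from nothing: two have to break, C8-N3 and N6-C4. I write the step out so that I can follow every atom: `CO[C@@H]1[C@@H](C=O)[C@@:8]2(C)[N:9]=[CH:7][C@@H:4]1[N:6]=[N:3]2>>CO[C@@H]1[C@@H](C=O)[C:8](C)=[N:9][CH:7]=[CH:4]1.[N:6]#[N:3]`. The step drawn here, read from left to right, is a retro-Diels-Alder loss of dinitrogen from the bicyclic adduct of an azine and an alkene.

Now I read the left side. C8 carries the methyl group and is bonded to N3, to N9 and to the ring carbon with the aldehyde group. C4 is bonded to N6, to C7 and to the ring carbon with the methoxy group. So C8 and C4 are the bridgeheads. Each bridge between them has two atoms: N3 and N6 in one, N9 and C7 in another, the two substituted carbons in the third.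

Now the right side. The organic product has a six-membered ring. With C8-N3 and N6-C4 broken, N3 and N6 leave as dinitrogen. In the drawing, C8-N9 rises to a double bond, C4-C7 rises to a double bond, and C7-N9 drops to a single bond. N3-N6 is drawn double on the left and triple on the right.

Two things I want to know: where the transition state stands on the path, and in what order the two breaking bonds go. I fix my conventions for heights and bonds. What follows is electronic energy at B3LYP-D3(BJ)/def2-SVP in the gas phase wherever nothing else is named, with each barrier counted from the minimum at the reactant end of the path. By bond order is meant the Wiberg bond order in the IAO basis.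

Where does the transition state lie? The transition state lies at 25% of the stretch of the path in which the bonds change.

How high is that pass? The calculation puts the climb at a 6.2 kcal/mol barrier at B3LYP-D3(BJ)/def2-SVP in the gas phase, in electronic energy, above the minimum at the reactant end of the path. Beside it stands a 9.6 kcal/mol barrier at ωB97M-V/def2-TZVP//B3LYP-D3(BJ)/def2-SVP in the gas phase, in electronic energy, above the minimum at the reactant end of the path.

How far have the two breaking bonds come at that pass? The two breaking bonds have made 37% of their change in bond order at the transition state, on average: by that measure (under 40% early, over 60% late) it is early; where it lies on the way, in per cent of the stretch, is another measure.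

Do C8-N3 and N6-C4 change together or one after the other? Along the path N6-C4 and C8-N3 change together. The path runs in one stage.

I stay with C8-N3 and N6-C4 and walk on along the path. 50% into the stretch of the path in which the bonds change, the electronic energy at B3LYP-D3(BJ)/def2-SVP in the gas phase stands at 2.3 kcal/mol below the minimum at the reactant end of the path; C8-N3 is 2.05 Å long (bond order 0.25), N6-C4 is 2.08 Å long (0.26).

Now I watch N3 and N6, the pair that leaves. 98% into that stretch the energy stands at -23.0 kcal/mol; C8-N3 is 2.46 Å long (bond order 0.05), N6-C4 is 2.55 Å long (0.05).

At 98% of that stretch the path is not yet at its end: the energy there lies 12.7 kcal/mol above the minimum at the product end of the path. For the step, the calculation finds a -35.7 kcal/mol reaction energy at B3LYP-D3(BJ)/def2-SVP in the gas phase, in electronic energy, between the minima at the two ends of the path.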